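`[H]/N=C\[N:7](C)[O:6][CH:9]=C`

The reacting nitrogen N7 carries a methyl group and an iminomethyl group, whose terminal nitrogen bears one hydrogen, and the reacting oxygen O6 links N7 to a vinyl group through C9, as drawn in `[H]/N=C\[N:7](C)[O:6][CH:9]=C>>[H]/N=C\[N+:7](C)([O-:6])[CH:9]=C`. A class here gathers steps in which the same bonds change; in this step a carbon-nitrogen bond forms and a carbon-oxygen bond breaks; its fellow members are steps that start from one molecule, from two public data sets, recomputed here. The class takes in which changing bonds share an atom and leaves out all else in a structure; in size the members go up to 10 non-hydrogen atoms. The reactant is a neutral substituted hydroxylamine of seven non-hydrogen atoms, and all of its atoms are free of formal charge. N7 has three neighbours, O6 has two, and C9 is the inner carbon of the vinyl group, with one hydrogen and a double bond to a methylene end. One molecule enters the step, and the product is an isomer of it. C9-O6 breaks, which takes the vinyl group off oxygen. In the same step N7-C9 forms, which places the vinyl group on nitrogen. The two changing bonds share C9, and the three reacting atoms are N7, O6 and C9. The new bond in the product joins N7 to the vinyl group: N7 now has four neighbours and bears a formal positive charge, while O6, attached to N7 alone, bears a formal negative charge. Both barriers are electronic energies in the gas phase, counted from the minimum at the reactant end of the path, on geometries from B3LYP-D3(BJ)/def2-SVP. Between B3LYP/def2-SVP and B3LYP-D3(BJ)/def2-SVP this step's barrier moves by -0.9 kcal/mol: from 63.1 kcal/mol to 62.2 kcal/mol. That move has a median of -0.8 kcal/mol in its class (120 steps computed alike) and runs from -1.8 kcal/mol to -0.2 kcal/mol in eight of ten: this step lies inside that span. Here the allowance outweighs the class's median move, -0.8 kcal/mol; take the barrier at B3LYP/def2-SVP of a next step computed alike and add the median of its class; the barrier at B3LYP-D3(BJ)/def2-SVP should lie within 1.0 kcal/mol of that: eight of ten or more of the counted steps lay inside. 0.9 kcal/mol is this step's miss with nothing added, 0.1 kcal/mol its miss with the median added (63.1 kcal/mol gives 62.3 kcal/mol, against 62.2 kcal/mol at B3LYP-D3(BJ)/def2-SVP); the second is within the allowance. The 120 steps counted include this step.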